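Which bonds have to be made and broken in `CC[C:2]#[N+:8][CH-:7][C:1](C)=[CH2:5]>>CC[C:2]1=[N:8][CH:7]=[C:1](C)[CH2:5]1`?

As drawn, from left to right, this step is a 1,5-electrocyclisation of a C-vinyl nitrile ylide.

C2-C5 forms, and it is the one new bond on the product side. No bond breaks.

What becomes of the bonds around that new link? C2-N8 is drawn triple in the reactant and double in the product. C1-C5 drops to a single bond. C7-C1 rises to a double bond.

What is each molecule? The reactant is an open chain with two formal charges, positive on N8 and negative on C7. The product is a neutral five-membered ring holding one nitrogen atom.

What sits at the reacting atoms? C2 carries an ethyl group, and in the product it is bonded to C5 and N8 within the ring. C5 is a methylene end in the reactant and a ring methylene in the product. C1 carries a methyl group. C7 carries one hydrogen.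

The comparison is of electronic energies in the gas phase; a reaction energy is the difference between the reactant and the product, each at its lowest located minimum; both levels are run on one set of geometries, from B3LYP-D3(BJ)/def2-SVP.

This step's reaction energy reads -41.4 kcal/mol at B3LYP-D3(BJ)/def2-SVP and -49.9 kcal/mol at ωB97M-V/def2-TZVP: the reaction energy shifts by -8.5 kcal/mol.

For this class (99 counted steps), the shift has its median at -8.9 kcal/mol; -9.8 kcal/mol to -7.5 kcal/mol holds eight of ten; this step, one of those counted, lies inside that span.

As to a further step of the class, the estimate of the reaction energy at ωB97M-V/def2-TZVP is the value at B3LYP-D3(BJ)/def2-SVP less 8.9 kcal/mol, allowing 1.4 kcal/mol (how far that span reaches from its median); the margin is on the shift between the two levels alone, not on how accurate either level is.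

On this step: -41.4 kcal/mol less 8.9 kcal/mol gives -50.3 kcal/mol, against -49.9 kcal/mol at ωB97M-V/def2-TZVP; the two values lie 0.4 kcal/mol apart, inside the margin.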